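Student: How high is the barrier for moving the cyano group from carbon to nitrogen in this molecule, and what does the saddle point look like?

Tutor: Let us begin with somebody who saw only the drawn structures. The forecaster pictured the cyano carbon bridging the two atoms between which it moves. It reasoned that the two methyl groups should support whatever positive or radical character develops at the carbon that gives up the cyano group. It thought that the amino group would feed electron density into the azo unit, and mistakenly took this to make the receiving nitrogen nucleophilic toward the migrating carbon, though such donation goes mainly to the other azo nitrogen. Against these presumed helps, the forecaster argued that a shift through a ring this small would suffer from poor orbital overlap, and that the cyano group should be a reluctant migrating group. From that balance the forecaster inferred its value for the barrier. For the geometry, the forecaster expected both partial bonds to be stretched, with the migrating carbon sitting about evenly over the framework. The forecaster concluded that a bridged shape of this kind should mean a central transition state.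

Now read the structures yourself. The reactant is `C[C:8](C)([C:4]#N)/[N:2]=[N:1]/N` and the product is `C[C:8](C)=[N:2][N:1](N)[C:4]#N`. In the reactant, C8 carries two methyl groups, the cyano carbon C4 and the nitrogen N2; N2 is doubly bonded to N1, and N1 carries an amino group. In the product, C4 sits on N1. Two bonds are therefore exchanged: N1-C4 forms and C8-C4 breaks. Around them, C8-N2 rises to a double bond and N2-N1 drops to a single bond. The reacting atoms C8, N2, N1 and C4 form a ring of four atoms at the transition state.

What does that ring look like? The calculation gives lengths of 1.52 Å for N1-C4 and 1.98 Å for C8-C4 at the transition state. A word on terms before we go beyond distances: by bond order is meant the Wiberg bond order in the IAO basis, by charge the IAO charge, at B3LYP-D3(BJ)/def2-SVP on the data set's geometries. For the two exchanged bonds the calculation gives an N1-C4 bond order of 0.83 at the transition state and a C8-C4 bond order of 0.41. The two framework bonds show a C8-N2 bond order of 1.29 and an N2-N1 bond order of 1.40. On how far each exchanged bond has come: N1-C4 stands at 72% of its change in bond order, and C8-C4 stands at 60% of its change in bond order. As one figure for the pair: the two forming and breaking bonds have made 66% of their change in bond order on average.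

Now your question about height, which needs a convention: unless something else is named, an energy here is an electronic energy at B3LYP-D3/TZVP in the gas phase, and a barrier is counted from the reactant as the data set optimised it on its own. Bond orders and charges are ours, at B3LYP-D3(BJ)/def2-SVP on the geometries of the RGD1 data set; the energies are that set's own, at B3LYP-D3/TZVP; the set assigned the saddle point to this reaction with a trained classifier, and it reports no path followed from it at a DFT level. For the forward step the calculation gives a 73.7 kcal/mol barrier in electronic energy at B3LYP-D3/TZVP in the gas phase (above the reactant as the data set optimised it on its own). Between the two sides it gives a reaction energy in electronic energy at B3LYP-D3/TZVP in the gas phase (between the molecules of the two sides, each as the data set optimised it on its own) that comes to 16.4 kcal/mol. For the way back it gives a reverse barrier of 57.3 kcal/mol in electronic energy at B3LYP-D3/TZVP in the gas phase (above the product as the data set optimised it on its own).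

That leaves the comparison, item by item. On the barrier: the blind forecast of 33.0 kcal/mol for the barrier in electronic energy at B3LYP-D3/TZVP in the gas phase (above the reactant as the data set optimised it on its own) came out 40.7 kcal/mol too low. On the forming bond: the blind forecast of 2.02 Å for N1-C4 at the transition state came out 0.50 Å too long. On the breaking bond: the forecast of 2.10 Å for C8-C4 came out 0.12 Å too long, which counts as a hit. On the position of the saddle point: the blind forecast that the transition state would be central does not hold: this is a late transition state.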